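`CC(C)C[C:8]1=[CH:6][C:1](C)(C)[S:2][CH:3]=[CH:9]1`

Notes on the thiopyran step. Structures first. C1 is the saturated ring carbon: it carries two methyl groups and is bonded to S2 and C6. The isobutyl group sits on C8, which is bonded to C6 and C9. C3, C6 and C9 carry one hydrogen each, and S2 links C1 to C3. The ring has six atoms, and its two double bonds are C6-C8 and C9-C3.

The reaction as drawn: `CC(C)C[C:8]1=[CH:6][C:1](C)(C)[S:2][CH:3]=[CH:9]1>>CC(C)C/[C:8]([CH:6]=[C:1](C)C)=[CH:9]/[CH:3]=[S:2]`.

As drawn, from left to right, this step is a six-electron ring opening of a 2H-thiopyran, in which the bond from sulfur to the saturated ring carbon breaks, to an open-chain thiocarbonyl compound with a cis middle double bond.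

Reading the two drawings, S2-C1 breaks. S2-C3, C1-C6 and C8-C9 each rise to a double bond, while C6-C8 and C9-C3 each drop to a single bond.

The forecaster reasoned that the open form would pay for its weak carbon-sulfur pi bond and its unstable thioaldehyde end. It expected the new trisubstituted alkene and the isobutyl group to help the open form somewhat. The forecaster judged that this help would not make up for the lost ring and the new thioaldehyde. It concluded that the opening would be uphill and that the thiopyran would be the favoured isomer. For the barrier, the forecaster reasoned that an uphill opening should push the transition state late and raise it. It also thought that the two methyl groups should ease the cleavage by stabilising the partly formed alkene.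

Now the energies. Unless something else is named, an energy here is an electronic energy at ωB97M-V/def2-TZVP on geometries from B3LYP-D3(BJ)/def2-SVP in the gas phase and a barrier is counted from the reactant at its lowest located minimum.

The bare climb to the saddle point comes first, and the calculation gives a barrier that comes to 30.5 kcal/mol in electronic energy above the reactant at its lowest located minimum at ωB97M-V/def2-TZVP//B3LYP-D3(BJ)/def2-SVP in the gas phase. The blind forecast of 31.0 kcal/mol for the barrier in electronic energy above the reactant at its lowest located minimum at ωB97M-V/def2-TZVP//B3LYP-D3(BJ)/def2-SVP in the gas phase turned out 0.5 kcal/mol too high, which counts as a hit.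

Zero-point energy is the next stop on the ladder: going from electronic energy to electronic energy with zero-point energy at B3LYP-D3(BJ)/def2-SVP in the gas phase lowers the barrier, counted from the reactant at its lowest located minimum, by 1.4 kcal/mol. With that term included, the step has a barrier that comes to 29.1 kcal/mol in electronic energy with zero-point energy above the reactant at its lowest located minimum at ωB97M-V/def2-TZVP//B3LYP-D3(BJ)/def2-SVP in the gas phase.

The enthalpy of activation is the heat content of the transition state minus that of the reactant, with the zero-point and thermal energy of motion counted on both sides. For this step the enthalpy picture shows a barrier that comes to 29.2 kcal/mol in enthalpy above the reactant at its lowest located minimum at ωB97M-V/def2-TZVP//B3LYP-D3(BJ)/def2-SVP in the gas phase.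

Moving on to free energy, the harmonic treatment yields a barrier that comes to 28.7 kcal/mol in free energy (harmonic, 1 atm) above the reactant at its lowest located minimum at ωB97M-V/def2-TZVP//B3LYP-D3(BJ)/def2-SVP in the gas phase. Handling the low modes separately yields a barrier that comes to 28.7 kcal/mol in free energy (low modes after Grimme, 1 atm) above the reactant at its lowest located minimum at ωB97M-V/def2-TZVP//B3LYP-D3(BJ)/def2-SVP in the gas phase. The standard state is the remaining choice, and the harmonic entry for it is a barrier that comes to 28.7 kcal/mol in free energy (harmonic, 1 M) above the reactant at its lowest located minimum at ωB97M-V/def2-TZVP//B3LYP-D3(BJ)/def2-SVP in the gas phase. The entry that combines both choices is a barrier that comes to 28.7 kcal/mol in free energy (low modes after Grimme, 1 M) above the reactant at its lowest located minimum at ωB97M-V/def2-TZVP//B3LYP-D3(BJ)/def2-SVP in the gas phase.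

Last, where the step leads. The optimised ends of the path show a 15.8 kcal/mol reaction energy in electronic energy between the minima at the two ends of the path at B3LYP-D3(BJ)/def2-SVP in the gas phase. The same pair of minima shows a 21.5 kcal/mol reaction energy in electronic energy between the minima at the two ends of the path at ωB97M-V/def2-TZVP//B3LYP-D3(BJ)/def2-SVP in the gas phase. Species by species, the step has an 18.6 kcal/mol reaction energy in electronic energy between the reactant and the product, each at its lowest located minimum at ωB97M-V/def2-TZVP//B3LYP-D3(BJ)/def2-SVP in the gas phase. The blind forecast of 15.0 kcal/mol for the reaction energy in electronic energy between the reactant and the product, each at its lowest located minimum at ωB97M-V/def2-TZVP//B3LYP-D3(BJ)/def2-SVP in the gas phase turned out 3.6 kcal/mol too low.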